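`C(=N\Cc1cccnc1)/c1cc[c:3]([Br:1])cc1.[Cu:4]<-1([N:2]2C(=O)CCC2)<-[n]2ccccc2-c2cccc[n]21`

The organic partner is an aryl bromide, with Br1 bonded to C3 of a benzene ring, and it enters this step: `C(=N\Cc1cccnc1)/c1cc[c:3]([Br:1])cc1.[Cu:4]<-1([N:2]2C(=O)CCC2)<-[n]2ccccc2-c2cccc[n]21>>[Cu:4]<-1([N:2]2C(=O)CCC2)([c:3]2ccc(/C=N/Cc3cnccc3)cc2)([Br:1])<-[n]2c(cccc2)-c2[n]1cccc2`. Para to C3 the ring carries an imine, and the imine nitrogen leads through a methylene group to a pyridine ring. The origin of both geometries and energies is OrbMol v2, which is a neural network potential. In the starting complex Cu4 holds bipyridine and a deprotonated pyrrolidinone. Both ring nitrogens of the bipyridine are bonded to the metal, and N2, the nitrogen of the five-membered ring, sits beside a carbonyl carbon. What happens here is the cleavage of an aryl-halogen bond at a neutral copper complex, an oxidative addition. By the drawing, Cu4-C3 and Cu4-Br1 form while C3-Br1 breaks. In the end structure Cu4 holds N2, C3, Br1 and the bipyridine nitrogens, and the aryl ring keeps its imine arm.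

What does the drawing leave open? Do the partners begin apart or together, and how are the electrons paired? At the start the two molecules make up one complex. The aryl halide is not yet bound to Cu4 at the start, and its approach is part of the climb. All three points were computed with paired spins, as a singlet.

What happens at the three points? How far has Br1 travelled from C3, and how firmly does Cu4 hold each new partner? C3-Br1 is 1.90 Å in the reactant form, 2.28 Å in the transition state and 2.93 Å in the product form. Cu4-C3 is 2.02 Å in the transition structure and 1.89 Å in the product form, and at the saddle point Cu4-Br1 is 2.36 Å, in the product form 2.31 Å. At the transition state the angle C3-Cu4-Br1 is 62°, in the product form 88°. How does the nitrogen ligand N2 respond? At the saddle point Cu4-N2 is 1.96 Å, in the product form 1.88 Å. At the saddle point the angle N2-Cu4-C3 is 93°, in the product form 83°.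

What, finally, does the path cost? OrbMol v2 approximates ωB97M-V/def2-TZVPD; a small network trained at that level on like steps corrected its electronic energies. The electronic energies hold no zero-point energy. Energies are gas-phase electronic energy, measured from the first minimum. The path crosses a saddle point 28.2 kcal/mol above the start. One conformer and arrangement of the partners was followed, and a lower one may exist. The end lies 19.9 kcal/mol above the start. At the end of this step one nitrogen of the chelating ligand is held only loosely by copper.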